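`[CH2:1]=[CH:5][CH:2]=[CH2:4].C1CC1[CH:6]=[O:9]>>C1CC1[C@H:6]1[CH2:1][CH:5]=[CH:2][CH2:4][O:9]1`

`FC(F)(F)/[CH:4]=[CH:2]/[CH:5]=[CH2:1].C1CC1[CH:6]=[O:9]>>FC(F)(F)[C@H:4]1[CH:2]=[CH:5][CH2:1][C@H:6](C2CC2)[O:9]1`

As drawn, from left to right, either reaction is a hetero-Diels-Alder reaction of a diene with a heterodienophile.

Both reactions share the same heterodienophile, cyclopropanecarbaldehyde, `[O:9]=[CH:6]C1CC1`, in which C6 carries a cyclopropyl ring and is double-bonded to O9. Both dienes also share one four-carbon chain: C1 is double-bonded to C5, C5 is single-bonded to C2, and C2 is double-bonded to C4. In the hydrogen member the diene is butadiene, `[CH2:1]=[CH:5][CH:2]=[CH2:4]`; in the trifluoromethyl member it is `[CH2:1]=[CH:5]/[CH:2]=[CH:4]/C(F)(F)F`. Two bonds form in each reaction, C1-C6 and C4-O9. C6-O9 drops to a single bond, as do C1-C5 and C2-C4, while C5-C2 rises to a double bond. The one group that is changed stands on C4: a hydrogen atom in the hydrogen member, a trifluoromethyl group in the trifluoromethyl member. It sits directly on an atom that gains a bond. Each product is a dihydropyran, a six-membered ring of O9, C6, C1, C5, C2 and C4, with its remaining carbon-carbon double bond between C5 and C2 and the cyclopropyl ring on C6. In the trifluoromethyl member's product, C4 bears the trifluoromethyl group and is bonded to O9.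

Both members' barriers are counted from the separated molecules; at 1.0 kcal/mol or less a gap counts as too close to call; both kinds of energy rest on the geometries computed at B3LYP-D3(BJ)/def2-SVP, and the harmonic frequencies are computed there too; all barriers here come from one level, B3LYP-D3(BJ)/def2-SVP, in the gas phase; zero-point-corrected means that the zero-point energy of the harmonic vibrations is added to the electronic energy. The members are compared by their exo transition states, and the endo ones are left out.

The hydrogen member comes to a barrier of 25.4 kcal/mol in electronic energy, the trifluoromethyl member to one of 26.6 kcal/mol: the two lie 1.2 kcal/mol apart, and the hydrogen member has the lower barrier.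

In the zero-point-corrected energy the calculation gives 27.4 kcal/mol for the hydrogen member and 28.3 kcal/mol for the trifluoromethyl member; at 0.9 kcal/mol apart the two are too close to call.

The hydrogen member's barrier moves by +2.0 kcal/mol from electronic energy to the zero-point-corrected energy, the trifluoromethyl member's by +1.7 kcal/mol; the gap between the two, counted as the trifluoromethyl member's barrier less the hydrogen member's, changes from +1.2 kcal/mol to +0.9 kcal/mol, by 0.3 kcal/mol.

For the 509 pairs counted in this class, which 516 reactions make up, a single barrier moves by a median of 2.1 kcal/mol, the gap of a pair by a median of 0.2 kcal/mol, signs left aside; eight of ten gaps stay within 0.4 kcal/mol; counted over the 357 pairs whose gap is called in electronic energy: the same order in the zero-point-corrected energy in 344, the other order in none, too close to call in 13; this pair is one of those counted.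

When a further pair of the class is taken up, take the gap in electronic energy as the estimate of the gap in the zero-point-corrected energy, usually to within 0.4 kcal/mol; the barriers themselves move at least twice as far: 2.1 kcal/mol in the median against 0.2 kcal/mol; none of these numbers says how accurate the harmonic treatment is.

Worked on this pair: a move of 0.3 kcal/mol, within the allowance of 0.4 kcal/mol; the pair's order, called in electronic energy, comes too close to call in the zero-point-corrected energy.

How often such an estimate holds was counted on some computed cases of the class; for further cases it may hold less often.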